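Two molecules are drawn. In `Clc1ccc([CH:9]=[N+:6]=[N-:4])cc1` the carbon C9 carries one hydrogen and a chlorophenyl ring, and it is joined to N6, which is joined in turn to the end nitrogen N4; N6 bears the formal positive charge and N4 the formal negative one. In `COCC[C:1]#[CH:3]` a triple bond links C1, which carries the methoxyethyl chain, to C3, which carries a hydrogen and no other group. The three atoms C9, N6 and N4 offer two ends, C9 and N4, and the triple bond offers two ends as well, C1 and C3. The ends can pair in two ways, and the substituent on C1 is what tells the two products apart.

The substituted carbon at nitrogen path is `Clc1ccc([CH:9]=[N+:6]=[N-:4])cc1.COCC[C:1]#[CH:3]>>COCC[C:1]1=[CH:3][C@H:9](c2ccc(Cl)cc2)[N:6]=[N:4]1`. Here C9-C3 forms and N4-C1 forms, and the chain-bearing carbon ends up bonded to nitrogen in `COCCC1=C[C@H](c2ccc(Cl)cc2)N=N1`. The substituted carbon at carbon path is `Clc1ccc([CH:9]=[N+:6]=[N-:4])cc1.COCC[C:1]#[CH:3]>>COCC[C:1]1=[CH:3][N:4]=[N:6][C@H:9]1c1ccc(Cl)cc1`. Here C9-C1 forms and N4-C3 forms, and the chain-bearing carbon ends up bonded to C9 in `COCC[C:1]1=[CH:3][N:4]=[N:6][C@H:9]1c1ccc(Cl)cc1`. Each product holds a ring of five atoms. On each path C9-N6 drops to a single bond, and the triple bond between C1 and C3 is left as a double bond.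

In what comes next, by bond order is meant the Wiberg bond order in the IAO basis, at B3LYP-D3(BJ)/def2-SVP. Three matters stay open. How far have the new bonds come at each transition state? How high is each barrier? And can the calculation tell the two paths apart?

Take the substituted carbon at nitrogen path. Its saddle point has 2.22 Å for C9-C3 and 2.30 Å for N4-C1 at the transition state of the substituted carbon at nitrogen path. C9-C3 stands at 30% of its change in bond order, and N4-C1 stands at 24% of its change in bond order. The same questions go to the substituted carbon at carbon path. Its saddle point has 2.27 Å for C9-C1 and 2.22 Å for N4-C3 at the transition state of the substituted carbon at carbon path. C9-C1 stands at 29% of its change in bond order, and N4-C3 stands at 27% of its change in bond order.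

With both saddle points in hand, the energies come next. What follows is electronic energy at ωB97M-V/def2-TZVP on geometries from B3LYP-D3(BJ)/def2-SVP in the gas phase, with each barrier counted from the separated molecules, wherever nothing else is named. The two paths then stand side by side: the barrier in electronic energy above the separated molecules at ωB97M-V/def2-TZVP//B3LYP-D3(BJ)/def2-SVP in the gas phase on the substituted carbon at nitrogen path, 16.7 kcal/mol, and that on the substituted carbon at carbon path, 16.0 kcal/mol, are about the same. As for the gap, the barrier in electronic energy above the separated molecules at ωB97M-V/def2-TZVP//B3LYP-D3(BJ)/def2-SVP in the gas phase of the substituted carbon at carbon path and that of the substituted carbon at nitrogen path lie 0.7 kcal/mol apart, which counts as about the same. On the matter of telling the paths apart, the substituted carbon at carbon path and the substituted carbon at nitrogen path lie too close to name a winner.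

What remains is to set the two transition states side by side. As for where they stand on their paths, the transition state is early in both paths. The pair of new bonds on the second path can be taken on its own, and there C9-C1 and N4-C3 are about equally far along at the transition state of the substituted carbon at carbon path. The products come next. The ring in which C1 is bonded to N4 comes with a reaction energy on the substituted carbon at nitrogen path of -53.6 kcal/mol in electronic energy between the separate, relaxed molecules of the two sides at ωB97M-V/def2-TZVP//B3LYP-D3(BJ)/def2-SVP in the gas phase. The ring in which C1 is bonded to C9 comes with a reaction energy on the substituted carbon at carbon path of -54.6 kcal/mol in electronic energy between the separate, relaxed molecules of the two sides at ωB97M-V/def2-TZVP//B3LYP-D3(BJ)/def2-SVP in the gas phase. The method that supplied the geometries yields its own pair of barriers, and the barrier in electronic energy above the separated molecules at B3LYP-D3(BJ)/def2-SVP in the gas phase on the substituted carbon at carbon path, 11.8 kcal/mol, is lower than that on the substituted carbon at nitrogen path, 13.4 kcal/mol.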